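The bonds that have to be made and broken are named by the atom labels in `CC(C)[n:7]1[n:6][n:1][c:4](C(F)(F)F)[n:3]1>>CC(C)[N-:7][N+:3]#[C:4]C(F)(F)F.[N:6]#[N:1]`. As drawn, from left to right, this step is a loss of dinitrogen from a 2,5-disubstituted tetrazole to a nitrile imine. Two bonds break, C4-N1 and N7-N6, and no two atoms become bonded that the ring does not already join. The reactant `CC(C)[n:7]1[n:6][n:1][c:4](C(F)(F)F)[n:3]1` is a neutral five-membered ring of four nitrogen atoms and one carbon atom. Going round it from the substituted nitrogen, the sequence is N7, N6, N1, C4, N3, and back to N7. Two of these ring atoms carry groups: N7 bears the isopropyl group and C4 bears the trifluoromethyl group. N6, N1 and N3 bear no substituent, and no formal charge stands on any ring atom as drawn. N3 takes part in neither of the breaking bonds and stays bonded to both C4 and N7. The two breaking bonds flank the adjacent pair N6 and N1, and this pair leaves as one molecule, dinitrogen `[N:6]#[N:1]`, in which N6-N1 is drawn as a triple bond. The remaining atoms make up the open chain `CC(C)[N-:7][N+:3]#[C:4]C(F)(F)F`, and no ring is left in either product. In this chain C4-N3 is drawn as a triple bond, N3 carries a formal positive charge and N7 a formal negative charge, while C4 still holds the trifluoromethyl group and N7 the isopropyl group. Geometries from B3LYP-D3(BJ)/def2-SVP; on them electronic energies in the gas phase, barriers from the minimum at the reactant end of the path. This step's barrier reads 52.9 kcal/mol at M06-2X/def2-TZVP and 53.3 kcal/mol at ωB97M-V/def2-TZVP, a move by +0.4 kcal/mol. Its class, 40 steps computed alike, has a median of +1.3 kcal/mol for that change, with eight of ten from +0.4 kcal/mol to +1.5 kcal/mol: this step lies at the lower edge of that span. A next step of this class computed alike: its barrier at M06-2X/def2-TZVP plus the class's median, give or take 0.9 kcal/mol, is what to expect at ωB97M-V/def2-TZVP: it held in eight of ten or more of these steps. For this step the sum is 54.2 kcal/mol and the barrier at ωB97M-V/def2-TZVP 53.3 kcal/mol: 0.9 kcal/mol apart, within the allowance.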